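Two six-membered rings are drawn, `C[Si](C)(C)C[C@H:2]1[CH:7]=[CH:3][CH2:5][N:4]=[N:9]1` and `C[C@H:2]1[CH:7]=[CH:3][CH2:5][N:4]=[N:9]1`. Each holds four carbons and two nitrogens, with N4 doubly bonded to N9 and C7 doubly bonded to C3. C5 is a methylene end joined to N4. C2 is joined to N9 and carries the one group that differs: a (trimethylsilyl)methyl group in one ring, a methyl group in the other.

What must happen to these bonds? C2-N9 breaks and C5-N4 breaks. Dinitrogen leaves, and what remains is a diene, `[CH2:5]=[CH:3]/[CH:7]=[CH:2]/C[Si](C)(C)C` or `[CH2:5]=[CH:3]/[CH:7]=[CH:2]/C`. C2-C7 and C3-C5 rise to double bonds, N4-N9 rises to a triple bond, and C7-C3 drops to a single bond. The varied group sits on C2, an atom that loses a bond. In the (trimethylsilyl)methyl group the silicon is one carbon removed from C2.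

What should that group do to the barrier? The forecaster reasoned that C2 would move from tetrahedral toward trigonal as its bond to nitrogen broke. It pictured a developing p orbital on C2 with a slight positive character. The forecaster expected a methyl group to give this only ordinary support. It thought the carbon-silicon bond would overlap well with that orbital and donate to it more strongly. The forecaster reasoned that this should favour the transition state over the reactant. The forecaster judged that the effect should stay small, since the reaction would carry little net charge and the silicon stood one carbon from C2. It expected the (trimethylsilyl)methyl member to have the lower barrier, and it guessed the gap as well.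

The level is ωB97M-V/def2-TZVP//B3LYP-D3(BJ)/def2-SVP in the gas phase and the energies are given in electronic energy, unless something else is named; a barrier is counted from the reactant at its lowest located minimum. Concerning the two members, the blind forecast that the (trimethylsilyl)methyl member would have the lower barrier holds: the barrier in electronic energy above the reactant at its lowest located minimum at ωB97M-V/def2-TZVP//B3LYP-D3(BJ)/def2-SVP in the gas phase for the methyl member, 11.8 kcal/mol, is higher than that for the (trimethylsilyl)methyl member, 10.5 kcal/mol. The blind forecast of 1.5 kcal/mol for the gap by which the (trimethylsilyl)methyl member would lie below the other, both barriers taken in electronic energy above the reactant at its lowest located minimum at ωB97M-V/def2-TZVP//B3LYP-D3(BJ)/def2-SVP in the gas phase, came out 0.2 kcal/mol too large, which counts as a hit. From one member to the other, the barrier in electronic energy above the reactant at its lowest located minimum at ωB97M-V/def2-TZVP//B3LYP-D3(BJ)/def2-SVP in the gas phase of the (trimethylsilyl)methyl member lies 1.3 kcal/mol below that of the methyl member.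

What do the transition states look like? The bond to look at is C2-N9, on the carbon that bears the group, and beside it C5-N4. Bond orders are Wiberg bond orders in the IAO basis and charges are IAO charges, at B3LYP-D3(BJ)/def2-SVP. In the optimised structures, C2-N9 at the transition state of the (trimethylsilyl)methyl member, 1.85 Å, is longer than C5-N4, 1.78 Å, and C2-N9 at the transition state of the methyl member, 1.85 Å, is longer than C5-N4, 1.80 Å.

How evenly do the two bonds break? At the transition state of the (trimethylsilyl)methyl member, C2-N9 and C5-N4 are about equally far along. At the transition state of the methyl member, C2-N9 and C5-N4 are about equally far along.

Where on the path does this point lie? The transition state is early in both members. Set member beside member, the two members are about the same in the C2-N9 distance, the C5-N4 distance, the charge on C2, the charge on C5, the charge on N4 and the charge on N9, all at the transition state.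

Where does the step end? With the diene and dinitrogen apart, the reaction energy in electronic energy between the separate, relaxed molecules of the two sides at ωB97M-V/def2-TZVP//B3LYP-D3(BJ)/def2-SVP in the gas phase for the methyl member, -37.0 kcal/mol, is higher than that for the (trimethylsilyl)methyl member, -38.2 kcal/mol.

Last, on the level that supplied the geometries, the barrier in electronic energy above the reactant at its lowest located minimum at B3LYP-D3(BJ)/def2-SVP in the gas phase for the methyl member, 8.4 kcal/mol, and that for the (trimethylsilyl)methyl member, 8.0 kcal/mol, are about the same.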